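In the triazine `Cl[c:9]1nc[cH:6][n:7][n:1]1`, C9 bears a chlorine atom and stands between N1 and the third ring nitrogen, while C6 bears a hydrogen atom and stands between N7 and the one ring carbon that carries no label. N1 and N7 are bonded to each other, so C9 and C6 flank a nitrogen-nitrogen link in the ring. In the alkyne `CCC(=O)C(C)(C)[C:3]#[CH:2]`, the triple bond joins C2, a terminal carbon with one hydrogen atom, to C3, which carries a quaternary carbon. That quaternary carbon holds two methyl groups and the carbonyl carbon of an ethyl ketone. The reaction as drawn is `Cl[c:9]1nc[cH:6][n:7][n:1]1.CCC(=O)C(C)(C)[C:3]#[CH:2]>>CCC(=O)C(C)(C)[c:3]1[c:9](Cl)nc[cH:6][cH:2]1.[N:7]#[N:1]`. As drawn, from left to right, this step is a Diels-Alder reaction of a triazine or pyridazine with an alkyne in which dinitrogen leaves in the same kinetic step. From the saddle point the path followed at this level leads down to the aromatic ring and dinitrogen and passes the bicyclic adduct's geometry without stopping at a minimum. C9-C3 forms between the chlorine-bearing ring carbon and the substituted alkyne carbon. C6-C2 forms between the hydrogen-bearing ring carbon and the terminal alkyne carbon. C9-N1 breaks and N7-C6 breaks, and N1 and N7 leave as dinitrogen, `N#N`. New in the product `CCC(=O)C(C)(C)[c:3]1[c:9](Cl)nc[cH:6][cH:2]1` is a six-membered pyridine ring. In that ring, C9 bears the chlorine atom and stands next to the ring nitrogen, C3 bears the quaternary carbon, and C2 and C6, each with one hydrogen atom, are neighbours. The geometries come from B3LYP-D3(BJ)/def2-SVP; the barriers, electronic energies in the gas phase, count from the separated molecules. This step's barrier is 30.4 kcal/mol at B3LYP/def2-SVP and 17.6 kcal/mol at B3LYP-D3(BJ)/def2-SVP: it moves by -12.8 kcal/mol. Eight of ten of the 296 steps of its class computed alike show a move between -11.9 kcal/mol and -8.5 kcal/mol, with a median of -10.0 kcal/mol: this step lies under the lower end of that span. For a next step computed alike expect the barrier at B3LYP-D3(BJ)/def2-SVP within 1.9 kcal/mol of its barrier at B3LYP/def2-SVP plus the class's median: for eight of ten or more of the counted steps the allowance was enough. By themselves this step's two barriers differ by 12.8 kcal/mol; the class's median added gives a sum of 20.4 kcal/mol, 2.8 kcal/mol away: outside the allowance. This step does not belong to the 296 steps counted.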